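What does the transition state of the step `CO[C:4](=O)[CH-:2][N+:3](C)(C)[C@H:1](C)[CH:7]=[CH2:6]>>CO[C:4](=O)[C@H:2]([CH2:6]/[CH:7]=[CH:1]/C)[N:3](C)C` look like, and how high is its barrier? The forecaster could see the structures, the bonds that change, the level, the medium and the question; it could see no number of the calculation. The step drawn here, read from left to right, is a [2,3]-sigmatropic rearrangement of an allylic sulfonium or ammonium ylide.

In the reactant, C2 bears the formal negative charge and stands between N3 and the ester carbon C4. N3 bears the formal positive charge and holds two methyl groups and C1. C1 carries a methyl group and a vinyl group, with C7 joined to C1 and C6 at the terminal end. In the step, C6-C2 forms and C1-N3 breaks, C7-C1 rises to a double bond and C6-C7 drops to a single bond. The product is a neutral amino ester in which C2 holds N3, C4 and C6.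

The forecaster thought that the ylide would be a high-energy species and the neutral amino ester a stable product. It concluded that the step should run strongly downhill and that the transition state would be early, with a shape close to the reactant. The carbon-nitrogen bond C1-N3 was thought to be only partly stretched there, and the new bond C6-C2 would still be long. The forecaster argued that the ester on C2 would lower the energy of the ylide. That would raise the barrier somewhat, since some delocalization should be lost as C2 pyramidalized toward C6. The forecaster expected the methyl group on C1 to weaken the breaking bond and to help its cleavage. The forecaster guessed a value for the barrier and a distance for each of these two bonds.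

The calculation locates a saddle point with a single imaginary frequency of 293i cm-1. What moves in that mode? Of the stretching of the two forming and breaking bonds in the imaginary mode, C1-N3 makes up 94%.

Take the forming bond. It ends as C6-C2 at 1.54 Å at the product end of the path, and the optimised saddle point has C6-C2 at 2.93 Å at the transition state. The forecast of 2.35 Å for C6-C2 was 0.58 Å too short.

Now the breaking bond. It starts as C1-N3 at 1.59 Å at the reactant end of the path, and the saddle point has C1-N3 at 1.91 Å at the transition state. The forecast of 2.20 Å for C1-N3 was 0.29 Å too long.

How far have the bonds come? The bond orders are of Wiberg's kind, in the IAO basis and the charges are IAO charges, at B3LYP-D3(BJ)/def2-SVP. The saddle point has C6-C2 with a bond order of 0.10 at the transition state and C1-N3 with a bond order of 0.55. Beside these two stand C7-C1 with a bond order of 1.17, C6-C7 with a bond order of 1.79 and C2-C4 with a bond order of 1.27.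

The charges on the reacting atoms come in pairs, one from each point of the path. C2 carries -0.40 e on C2 at the reactant end of the path and then -0.32 e on C2 at the transition state. N3 carries 0.09 e on N3 at the reactant end of the path and then 0.03 e on N3 at the transition state. C1 carries -0.02 e on C1 at the reactant end of the path and then -0.06 e on C1 at the transition state.

In terms of progress, C6-C2 has made 9% of its change in bond order, and C1-N3 has made 36% of its change in bond order. C1-N3 is further along than C6-C2 at the transition state. On average the two forming and breaking bonds stand at 22% of their change in bond order at the transition state, with a synchronicity of 0.39 at the transition state. The blind forecast that the transition state would be early holds: this is an early transition state.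

The energies remain. Unless something else is named, barriers are counted from the reactant at its lowest located minimum and given in electronic energy, in the gas phase, at ωB97M-V/def2-TZVP//B3LYP-D3(BJ)/def2-SVP. For the whole step the calculation places a -40.8 kcal/mol reaction energy at ωB97M-V/def2-TZVP//B3LYP-D3(BJ)/def2-SVP in the gas phase, in electronic energy, between the reactant and the product, each at its lowest located minimum. For the climb to the saddle point, level after level on the same structures (the saddle point and the minima on both sides, from B3LYP-D3(BJ)/def2-SVP), the barrier in electronic energy above the reactant at its lowest located minimum in the gas phase reads 3.5 kcal/mol at B3LYP-D3(BJ)/def2-SVP, 3.4 kcal/mol at B3LYP/6-31G(d), 8.9 kcal/mol at M06-2X/6-311+G(d,p), 9.0 kcal/mol at M06-2X/def2-TZVP and 9.8 kcal/mol at ωB97M-V/def2-TZVP. The blind forecast of 17.0 kcal/mol for the barrier in electronic energy above the reactant at its lowest located minimum at ωB97M-V/def2-TZVP//B3LYP-D3(BJ)/def2-SVP in the gas phase was 7.2 kcal/mol too high.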